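The bonds to be made and broken stand in `C[N+:4](CO)([O-:1])[CH3:7]>>C[N:4](CO)[O:1][CH3:7]`: C7-O1 forms and C7-N4 breaks. A carbon-oxygen bond forms and a carbon-nitrogen bond breaks: this pattern the step shares with the other members of its class, steps that start from one molecule, all from a public data set, all recomputed alike. The class takes in which changing bonds share an atom and leaves out all else in a structure; in size the members go up to 10 non-hydrogen atoms.

The reactant `C[N+:4]([CH3:7])([O-:1])CO` is an amine oxide, one overall neutral molecule that carries separated formal charges: the positive charge stands on N4 and the negative charge on O1. N4 is a quaternary centre with four groups attached: O1, a hydroxymethyl group and two methyl groups. The label marks one of these methyl groups, C7, as the one whose bonds change. C7 bears three hydrogens, and N4 is its sole neighbour among the heavy atoms. O1 is terminal in the reactant, bonded to N4 alone, and it bears no hydrogen. Three atoms thus carry the whole change of connectivity: C7 as the atom that changes partner, N4 as the atom it leaves, and O1 as the atom that receives it. C7-O1 is the new bond in the product `[CH3:7][O:1][N:4](C)CO`, and it turns O1 into the oxygen of a methoxy group attached to N4. O1 now bears C7 and N4, and both atoms have lost their formal charges, with N4 left as a neutral amine nitrogen bearing three groups.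

The geometries come from B3LYP-D3(BJ)/def2-SVP; the barriers, electronic energies in the gas phase, count from the minimum at the reactant end of the path. 66.2 kcal/mol at M06-2X/def2-TZVP, 63.7 kcal/mol at ωB97M-V/def2-TZVP: this step's barrier moves by -2.5 kcal/mol between the two. Among the 145 steps of its class computed alike the median move is -2.1 kcal/mol; between -3.2 kcal/mol and +0.1 kcal/mol lie eight of ten: this step lies inside that span. Here the allowance outweighs the class's median move, -2.1 kcal/mol; for a next step of this class computed alike, add the class's median to its barrier at M06-2X/def2-TZVP and allow 2.2 kcal/mol either way for the barrier at ωB97M-V/def2-TZVP: in the class itself that held for eight of ten or more of the steps. If nothing is added, this step's barrier at M06-2X/def2-TZVP is 2.5 kcal/mol off the one at ωB97M-V/def2-TZVP; once the median is added the distance is 0.4 kcal/mol (the sum: 64.1 kcal/mol): within the allowance. This step is one of the 145 steps counted.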